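`F[C:7]([CH:2]=[CH2:4])=[CH2:9].CO[C:1]1=[CH:6]CCC1=O`

Before any number is quoted, look at the ring of six atoms in which everything happens: C1, C6, C4, C2, C7 and C9. The diene `F[C:7]([CH:2]=[CH2:4])=[CH2:9]` brings C4, C2, C7 and C9, with the fluorine on C7. The other molecule, `CO[C:1]1=[CH:6]CCC1=O`, brings C1 and C6; C1 bears the methoxy group and sits next to the ring carbonyl. C4-C6 forms and C9-C1 forms. C4-C2 drops to a single bond, C7-C9 drops to a single bond, C6-C1 drops to a single bond, and C2-C7 rises to a double bond. The outcome is `CO[C@@]12CC(F)=CC[C@@H]1CCC2=O`, and the transition state has the endo shape.

How high is the saddle point? That question is incomplete until one knows which kind of energy is meant and from where it is counted. For what comes next, the level is ωB97M-V/def2-TZVP//B3LYP-D3(BJ)/def2-SVP in the gas phase and the energies are given in electronic energy, unless something else is named; a barrier is counted from the separated molecules. On that footing the calculation finds a barrier in electronic energy above the separated molecules at ωB97M-V/def2-TZVP//B3LYP-D3(BJ)/def2-SVP in the gas phase that comes to 21.0 kcal/mol.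

What does this bare figure leave out? Zero-point energy is the vibrational energy that a molecule keeps even in its lowest vibrational state. With it included, going from electronic energy to electronic energy with zero-point energy at B3LYP-D3(BJ)/def2-SVP in the gas phase raises the barrier, counted from the separated molecules, by 1.5 kcal/mol. The saddle point then stands at a barrier in electronic energy with zero-point energy above the separated molecules at ωB97M-V/def2-TZVP//B3LYP-D3(BJ)/def2-SVP in the gas phase that comes to 22.5 kcal/mol.

What does the thermal content do? As for the next kind, going from electronic energy to enthalpy at B3LYP-D3(BJ)/def2-SVP in the gas phase moves the barrier, counted from the separated molecules, by 0.8 kcal/mol, which counts as about the same. The result is a barrier in enthalpy above the separated molecules at ωB97M-V/def2-TZVP//B3LYP-D3(BJ)/def2-SVP in the gas phase that comes to 21.7 kcal/mol.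

Two molecules become one here, and a sceptic must ask what the free energy makes of that. In the calculation, going from electronic energy to free energy (harmonic, 1 atm) at B3LYP-D3(BJ)/def2-SVP in the gas phase raises the barrier, counted from the separated molecules, by 15.3 kcal/mol. That leaves a barrier in free energy (harmonic, 1 atm) above the separated molecules at ωB97M-V/def2-TZVP//B3LYP-D3(BJ)/def2-SVP in the gas phase that comes to 36.2 kcal/mol.

Can the harmonic treatment of the softest vibrations be trusted, and how does the figure respond when it is replaced? With the other treatment one obtains a barrier in free energy (low modes after Grimme, 1 atm) above the separated molecules at ωB97M-V/def2-TZVP//B3LYP-D3(BJ)/def2-SVP in the gas phase that comes to 36.5 kcal/mol.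

Which standard state was assumed? With the harmonic modes kept and the standard state changed, the computed value is a barrier in free energy (harmonic, 1 M) above the separated molecules at ωB97M-V/def2-TZVP//B3LYP-D3(BJ)/def2-SVP in the gas phase that comes to 34.3 kcal/mol. With both changes made, the same saddle point carries a barrier in free energy (low modes after Grimme, 1 M) above the separated molecules at ωB97M-V/def2-TZVP//B3LYP-D3(BJ)/def2-SVP in the gas phase that comes to 34.6 kcal/mol.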